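`CC(=O)OC[C:3]1=[CH:1][CH:4]=[CH:7][C@@H:8]1[SiH3:5]`

Two groups sit on the five-membered carbon ring in this drawing: a silyl group on C8 and, on the neighbouring ring carbon C3, a methylene carrying an acetate ester: `CC(=O)OC[C:3]1=[CH:1][CH:4]=[CH:7][C@@H:8]1[SiH3:5]>>CC(=O)OC[C:3]1=[CH:8][C@@H:7]([SiH3:5])[CH:4]=[CH:1]1`. As drawn, from left to right, this step is a [1,5]-sigmatropic shift of a silyl group around a cyclopentadiene ring.

In the reactant, C8 is the one saturated ring carbon. It bears the silyl group and one hydrogen, and it is bonded to C3 on one side and to C7 on the other. C3 carries the ester-bearing methylene and no hydrogen, while C1, C4 and C7 each carry one hydrogen. The ring has two double bonds as drawn, one between C3 and C1 and one between C4 and C7, and a single bond between C1 and C4 links them.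

The silicon changes carbon: Si5-C8 breaks and Si5-C7 forms. C7 is the ring neighbour of C8 that bears only a hydrogen, and C3 is the neighbour with the substituent. The double bonds of the ring change places as well. C8-C3 rises to a double bond, and C4-C1 rises to a double bond. C7-C4 drops to a single bond, and C1-C3 drops to a single bond. No ring bond breaks, no hydrogen changes carbon, and the ester and its methylene are drawn alike on both sides.

New in the product is C7 as the saturated ring carbon, bearing the silyl group and its own hydrogen, with C8 now a double-bonded carbon holding one hydrogen.

Gas phase, electronic energies, barriers from the reactant at its lowest located minimum; the geometries come from B3LYP-D3(BJ)/def2-SVP. The barrier of this step: 10.9 kcal/mol at M06-2X/def2-TZVP; 12.1 kcal/mol at ωB97M-V/def2-TZVP; the move, +1.2 kcal/mol. For that change the class's median is +1.0 kcal/mol over 212 steps computed alike; eight of ten lie between +0.7 kcal/mol and +1.1 kcal/mol; this step lies over the upper end of that span. In eight of ten or more of these steps the class's median, added to the barrier at M06-2X/def2-TZVP, gave the barrier at ωB97M-V/def2-TZVP to within 0.3 kcal/mol: on a next step of the class computed alike allow for that much. For this step the sum is 11.9 kcal/mol and the barrier at ωB97M-V/def2-TZVP 12.1 kcal/mol: 0.2 kcal/mol apart, within the allowance.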